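`[CH2:4]1[CH2:5][CH2:1][C@@H:2]([CH2:8][N:7]1[C@H:6](C(Nc1ccc2c(c1)OCCO2)=O)c1ccccc1)[CH3:3]`

A benzene ring fused to a dioxane ring forms the aromatic end of this molecule, and that fused pair carries the nitrogen of an amide. The amide carbonyl leads to the carbon C6, which holds a phenyl ring and also the piperidine ring, attached through its nitrogen N7. The structure is `[CH2:4]1[CH2:5][CH2:1][C@@H:2]([CH2:8][N:7]1[C@H:6](C(Nc1ccc2c(c1)OCCO2)=O)c1ccccc1)[CH3:3]`. The neural network potential OrbMol v2 provided both geometries and energies. The atoms in motion are the piperidine ring itself, read around as C2-C8-N7-C4-C5-C1, while the aromatic rings and the amide stay outside it. The motion is a piperidine ring passing out of its chair. Two ring atoms carry substituents: C2 holds the methyl group C3, and N7 holds C6 with its phenyl ring and amide arm. The carbon C8 lies between these substituted atoms, and C4, C5 and C1 complete the ring. The drawing fixes the configurations at C2 and C6, yet it leaves several matters open. How do C3 and C6 stand on the chair? Which form does the ring reach? Does the ring keep its pucker at the top of the barrier, and what happens at N7 along the way? C3 on C2 is axial and C6 on N7 is equatorial in the starting chair. A chair with an axial group need not be the lower of the ring's two chairs. The two minima are a chair and a twist-boat. At the top of the barrier the total pucker of the ring comes to 0.60 Å; it is 0.59 Å in the chair and 0.80 Å in the twist-boat. The sum of the three bond angles at N7 reads 329° at the top of the barrier, against about 335° in the chair and about 330° in the twist-boat. The potential aims to copy ωB97M-V with def2-TZVPD. What remains open is the energy of this path: how much does the climb cost, and where does the twist-boat lie against the chair? Energies are gas-phase electronic energy, counted from the starting form. The ring crosses a 10.1 kcal/mol barrier. The barrier rests on one initial conformer. Counted from the start, the final form is 4.9 kcal/mol higher. From the twist-boat, the ring faces a barrier of 5.2 kcal/mol for the way back. This is the first leg of a ring inversion; the way on to the other chair was not computed.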